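How does this sulfine add to the alkyne, and how high is the barrier on the way?

Good question, and the place to begin is the reactant end of the path, with the structures themselves. Here is the step as drawn: `CCC/[C:1](C)=[S+:4]/[O-:8].c1cncc([C:7]#[CH:3])c1>>CCC[C@:1]1(C)[S:4][O:8][CH:3]=[C:7]1c1cccnc1`. As drawn, from left to right, this step is a 1,3-dipolar cycloaddition of a sulfine (a thiocarbonyl oxide) to an alkyne.

Take the left-hand partner, `CCC/[C:1](C)=[S+:4]/[O-:8]`. Carbon C1 carries a methyl group and a propyl group and is doubly bonded to S4. S4 bears a formal positive charge and is singly bonded to O8, which bears a formal negative charge. The three atoms C1, S4 and O8 make a chain whose two ends are C1 and O8. The other partner, `c1cncc([C:7]#[CH:3])c1`, is a terminal alkyne: C7 and C3 share a triple bond, C3 carries the hydrogen, and C7 is attached to the pyridine ring.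

Now read the right-hand side, `CCC[C@:1]1(C)[S:4][O:8][CH:3]=[C:7]1c1cccnc1`. The atoms C1, S4, O8, C3 and C7 make a ring of five atoms. Two new bonds form, C1-C7 and O8-C3. The first links the sulfine carbon to the alkyne carbon that bears the pyridine ring, and the second links the oxygen to the alkyne carbon that bears the hydrogen. C1-S4 drops to a single bond. C7-C3 is drawn triple on the left and double on the right. The formal charges on S4 and O8 are gone from the drawing, and C1 is now bonded to four different neighbours: the methyl group, the propyl group, S4 and C7.

A word on how the numbers are counted. What follows is electronic energy at B3LYP-D3(BJ)/def2-SVP in the gas phase wherever nothing else is named, with each barrier counted from the complex of the two partners. Likewise, the charges are IAO charges and the bond orders are of Wiberg's kind, in the IAO basis.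

Where do C1, C7, O8 and C3 stand near the start of the stretch in which the bonds change? At 2% of the stretch of the path in which the bonds change the electronic energy at B3LYP-D3(BJ)/def2-SVP in the gas phase is 10.3 kcal/mol above the complex of the two partners, with C1-C7 at 2.81 Å (bond order 0.04), O8-C3 at 2.36 Å (0.09).

Where does the transition state lie? The transition state lies at 36% of the stretch of the path in which the bonds change. Judged by how far the bond changes have come, the transition state is early.

How high does it stand? In the calculation the climb to it comes out as a barrier of 21.1 kcal/mol in electronic energy above the complex of the two partners at B3LYP-D3(BJ)/def2-SVP in the gas phase, beside a barrier of 29.8 kcal/mol in electronic energy above the complex of the two partners at ωB97M-V/def2-TZVP//B3LYP-D3(BJ)/def2-SVP in the gas phase.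

And do C1-C7 and O8-C3 change together or one after the other? Along the path the bonds change in one stage. Within that stage, C1-C7 reaches half of its change at 55% of the stretch of the path in which the bonds change, and O8-C3 reaches half of its change at 42% of that stretch.

Where do C1-C7 and O8-C3 stand further on? At 76% of the stretch of the path in which the bonds change the electronic energy at B3LYP-D3(BJ)/def2-SVP in the gas phase is 10.8 kcal/mol below the complex of the two partners, with C1-C7 at 1.99 Å (bond order 0.73), O8-C3 at 1.42 Å (1.00). At 76% of that stretch the path is not yet at its end: the energy there lies 37.5 kcal/mol above the minimum at the product end of the path. For the step the calculation gives a reaction energy of -48.3 kcal/mol in electronic energy between the minima at the two ends of the path at B3LYP-D3(BJ)/def2-SVP in the gas phase. A basis as small as def2-SVP describes oxidised sulfur poorly. B3LYP-D3(BJ)/def2-SVP puts this step's reaction energy too low: on the same geometries ωB97M-V/def2-TZVP gives -39.8 kcal/mol.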